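`[CH2:3]=[S+:2][O-:4].COC(=O)[C:9]#[C:5]c1ccccc1`

Which bonds have to be made and which broken between C3, C5, O4 and C9 in `[CH2:3]=[S+:2][O-:4].COC(=O)[C:9]#[C:5]c1ccccc1>>COC(=O)[C:9]1=[C:5](c2ccccc2)[CH2:3][S:2][O:4]1`? As drawn, from left to right, this step is a 1,3-dipolar cycloaddition of a sulfine (a thiocarbonyl oxide) to an alkyne.

Two bonds form: C3-C5 joins the carbon end of the sulfine to one alkyne carbon, and O4-C9 joins its oxygen end to the other alkyne carbon. And what breaks? As drawn, no pair of atoms comes apart. C3-S2, a double bond on the left, drops to a single bond. C5-C9 is a triple bond on the left and a double bond on the right.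

Now look at what you have on each side. The sulfine is a chain of three heavy atoms, with S2 in the middle bearing the formal positive charge and O4 at one end bearing the formal negative charge. At the other end, C3 is a methylene carbon with two hydrogens. The second molecule is an alkyne: C5 carries a phenyl ring, and C9 carries a methyl ester group, attached through its carbonyl carbon.

On the right you find one molecule with no formal charges. Its five-membered ring runs through C9, C5, C3, S2 and O4. What do the two doubly bonded ring carbons carry? C9 bears O4 and the ester group, while C5 bears C3 and the phenyl ring. S2 has two neighbours, C3 and O4.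

By reaction energy is meant the difference between the separate, relaxed molecules of the two sides; the energies are electronic, in the gas phase; one set of geometries, optimised at B3LYP-D3(BJ)/def2-SVP, serves both levels. The reaction energy of this step is -61.6 kcal/mol at B3LYP-D3(BJ)/def2-SVP, -41.9 kcal/mol at B3LYP-D3(BJ)/def2-TZVP; the shift is +19.7 kcal/mol. For this class (679 counted steps), the shift has a median of +19.0 kcal/mol, eight of ten from +17.7 kcal/mol to +20.7 kcal/mol; among those counted, this step lies inside that span. For a further step in this class, its reaction energy at B3LYP-D3(BJ)/def2-SVP plus 19.0 kcal/mol stands for the one at B3LYP-D3(BJ)/def2-TZVP, give or take 1.7 kcal/mol, that span's farthest reach from its median; the margin tells how well the one level can stand in for the other in this class, not how accurate either is. Worked on this step, -61.6 kcal/mol plus 19.0 kcal/mol makes -42.6 kcal/mol, where B3LYP-D3(BJ)/def2-TZVP gives -41.9 kcal/mol, 0.7 kcal/mol away, inside the margin.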